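`C[Si](C)(C)O/[C:2]([C:3](C)=[O:4])=[C:8](\C)[CH3:7]`

H7-O4 and H7-C7 are the two bonds to watch in `C[Si](C)(C)O/[C:2]([C:3](C)=[O:4])=[C:8](\C)[CH3:7]>>C[Si](C)(C)O/[C:2](=[C:3](\C)[OH:4])[C:8](C)=[CH2:7]`. The step drawn here, read from left to right, is a [1,5] sigmatropic shift of hydrogen from a methyl group, cis to the carbonyl group, to the oxygen of an enone or enal, giving a dienol.

On the left stands the enone `C[C:3](=[O:4])[C:2](O[Si](C)(C)C)=[C:8](C)[CH3:7]`. Its carbonyl group is C3-O4, and C3 carries a methyl group. C8-C2 is its carbon-carbon double bond, with a trimethylsilyloxy group on C2 and two methyl groups on C8. One of those two methyl groups is C7, and H7 is one of its three hydrogens. The five atoms C7, C8, C2, C3 and O4 make an open chain, with H7 on C7 at one end of it.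

On the right stands the dienol `[CH2:7]=[C:8](C)/[C:2](O[Si](C)(C)C)=[C:3](/C)[OH:4]`. The former H7 is now bonded to O4, at the other end of that chain, and O4 is the oxygen of a hydroxyl group on C3. H7-O4 forms and H7-C7 breaks: one new bond and one lost. The carbon-oxygen bond C3-O4 drops to a single bond, and C2-C3 rises to a double bond. C8-C2 drops to a single bond, and C7-C8 rises to a double bond. C7, a methyl carbon on the left, is a methylene end on the right, with two hydrogens left on it.

The level is B3LYP-D3(BJ)/def2-SVP in the gas phase, for geometries and harmonic frequencies too; in this class one molecule becomes another; a reaction energy here is the product side's energy less the reactant side's, taken between the reactant and the product, each at its lowest located minimum; free energies are for ideal gases at 298.15 K, each species at 1 atm. The electronic reaction energy of this step, 13.4 kcal/mol, becomes 14.6 kcal/mol in free energy: the correction amounts to +1.2 kcal/mol. The entropy term alone comes to +0.9 kcal/mol: as many molecules leave as entered, and what changes is mostly vibration; the rest of the correction, +0.3 kcal/mol, is zero-point energy and thermal enthalpy. Taking every class together, over 14,077 computed steps in which one molecule becomes another, none larger than 26 non-hydrogen atoms, the corrections centre on a median of 0.0 kcal/mol, with four in five between -1.7 kcal/mol and +2.8 kcal/mol; for any such step of a class not counted here the electronic reaction energy stands as the estimate; margin 2.8 kcal/mol. Counting this class alone, 153 steps give a median correction of +1.3 kcal/mol, four in five between +0.9 kcal/mol and +1.9 kcal/mol; this step's own correction lies inside that range. With the class known, add 1.3 kcal/mol to a further step's electronic reaction energy to get the one in free energy, with a margin of 0.6 kcal/mol (how far that range reaches from its median); the two margins come from how far the corrections scatter; the error of the level itself is in neither. On this step the coarser rule adds nothing: 13.4 kcal/mol against 14.6 kcal/mol computed, 1.2 kcal/mol apart, inside the coarser rule's margin of 2.8 kcal/mol. By the class's median, 13.4 kcal/mol plus 1.3 kcal/mol, the estimate for this step is 14.7 kcal/mol: a gap of 0.1 kcal/mol to the computed 14.6 kcal/mol, inside the class's margin of 0.6 kcal/mol; here the class's rule comes nearer.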